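On seeing the two structures, the forecaster thought of a cycloaddition in which an azide closes a ring onto an alkene. The structures themselves are `C[Si](C)(C)N=[N+]=[N-]` and `C=COC(C)=O`, and the product is `CC(=O)O[C@H]1CN([Si](C)(C)C)N=N1`, a ring of five atoms as drawn. In the labelled reaction, `C[Si](C)(C)[N:2]=[N+:1]=[N-:6].CC(=O)O[CH:5]=[CH2:9]>>CC(=O)O[C@@H:5]1[N:6]=[N:1][N:2]([Si](C)(C)C)[CH2:9]1`, N2 bears the trimethylsilyl group and N6 is the terminal nitrogen of the azide. C5 bears the acetoxy group and C9 is the methylene end of the alkene. N2-C9 forms and N6-C5 forms, and no bond is broken outright.

The forecaster reasoned that the oxygen of the acetoxy group would push electron density toward the methylene carbon. It reasoned that the silyl group should leave its nitrogen rich in electrons, and that the unsubstituted carbon should be the easier one to approach. The bond at the methylene end was therefore expected to be the more advanced one at the saddle point. The forecaster argued that the positive character of the substituted carbon would be damped by the oxygen lone pair, so that the second new bond should trail the other and be the more stretched of the two. As to the barrier, the forecaster thought that the azide would have to bend and the alkene to pyramidalise before bonding could pay back. It reasoned that neither substituent should help much, and that this regiochemistry would miss the best orbital pairing. With both new bonds still stretched but the azide already bent, the forecaster concluded that the transition state would sit midway along the path.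

For naming the fragments, partner A is `C[Si](C)(C)[N:2]=[N+:1]=[N-:6]`, which bears N1, N2 and N6, and partner B is `[CH2:9]=[CH:5]OC(C)=O`, which bears C5 and C9. In the optimised saddle point the reacting atoms form a ring of five atoms. At the methylene end the geometry has N2-C9 measuring 2.07 Å at the transition state, against N2-C9 measuring 1.46 Å at the product end of the path. The blind forecast of 2.15 Å for N2-C9 at the transition state was 0.08 Å too long, which counts as a hit. At the acetoxy-bearing carbon the calculation finds N6-C5 measuring 2.11 Å, and the finished ring has N6-C5 measuring 1.48 Å at the product end of the path. For this second contact, the blind forecast of 2.35 Å for N6-C5 at the transition state was 0.24 Å too long.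

The cost of reaching this geometry comes next. As a convention, what follows is electronic energy at ωB97M-V/def2-TZVP on geometries from B3LYP-D3(BJ)/def2-SVP in the gas phase wherever nothing else is named, with each barrier counted from the separated molecules. The partners can be treated one at a time, and the 26.1 kcal/mol of electronic energy to distort partner A, the 12.9 kcal/mol of electronic energy to distort partner B and the electronic interaction energy of -21.7 kcal/mol between them add up to the barrier of 17.3 kcal/mol in electronic energy above the separated molecules at B3LYP-D3(BJ)/def2-SVP in the gas phase. A polarisable medium enters as a correction: going from the gas phase to a conductor-like polarizable continuum model of toluene at B3LYP-D3(BJ)/def2-SVP, in electronic energy, raises the barrier, counted from the separated molecules, by 1.5 kcal/mol. Likewise, going from the gas phase to a conductor-like polarizable continuum model of acetonitrile at B3LYP-D3(BJ)/def2-SVP, in electronic energy, raises the barrier, counted from the separated molecules, by 2.5 kcal/mol. The ring closure as a whole has a reaction energy in electronic energy between the separate, relaxed molecules of the two sides at ωB97M-V/def2-TZVP//B3LYP-D3(BJ)/def2-SVP in the gas phase that comes to -24.5 kcal/mol. With several functionals applied to the same structures, with the saddle point and the minima on both sides kept as optimised at B3LYP-D3(BJ)/def2-SVP, the barrier in electronic energy above the separated molecules in the gas phase comes to 17.3 kcal/mol at B3LYP-D3(BJ)/def2-SVP, 22.9 kcal/mol at B3LYP-D3(BJ)/def2-TZVP, 17.5 kcal/mol at PBE0-D3(BJ)/def2-SVP, 21.8 kcal/mol at ωB97X-D/def2-SVP and 23.8 kcal/mol at ωB97M-V/def2-TZVP. Regarding that final entry, the blind forecast of 24.0 kcal/mol for the barrier in electronic energy above the separated molecules at ωB97M-V/def2-TZVP//B3LYP-D3(BJ)/def2-SVP in the gas phase was 0.2 kcal/mol too high, which counts as a hit.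

What remains is how far the bonding has come at the saddle point. Here the charges are IAO charges and the bond orders are of Wiberg's kind, in the IAO basis, at B3LYP-D3(BJ)/def2-SVP. The new bonds appear as N2-C9 with a bond order of 0.40 at the transition state and N6-C5 with a bond order of 0.38. Within the azide the analysis shows N2-N1 with a bond order of 1.47 and N1-N6 with a bond order of 2.05, and the alkene has C9-C5 with a bond order of 1.49. The fragments carry a net charge of -0.01 e on partner A at the transition state and a net charge of 0.01 e on partner B at the transition state. Expressed as progress, the two forming bonds have made 40% of their change in bond order on average at the transition state. On the place of the saddle point along the path, the blind forecast that the transition state would be central does not hold: the saddle point is early.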